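Which bonds change in the step `CC[C:3](C)=[N+:5]=[N-:7].FC(F)(F)[C:1]#[CH:4]>>CC[C@:3]1(C)[N:5]=[N:7][C:1](C(F)(F)F)=[CH:4]1`, and what can be said of its barrier?

C3 of `CC[C:3](C)=[N+:5]=[N-:7]` carries an ethyl group and a methyl group and stands in a double bond to N5, which has the formal positive charge. N5 is in turn double-bonded to the terminal N7, which has the formal negative charge. In `[CH:4]#[C:1]C(F)(F)F` a triple bond joins C1 and C4: C1 carries the trifluoromethyl group, and C4 carries one hydrogen at the end of the chain. The step drawn here, read from left to right, is a 1,3-dipolar cycloaddition of a diazo compound to an alkyne.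

Two bonds form in this one step. C3-C4 forms between the carbon with the ethyl and methyl groups and the alkyne carbon with the hydrogen. N7-C1 forms between the terminal nitrogen and the alkyne carbon with the trifluoromethyl group. C3-N5 drops to a single bond, and C4-C1 drops to a double bond. N5-N7 is drawn as a double bond on both sides of the arrow. No atom leaves: everything in the two reactants ends up in the one product. At the saddle point, C3, C4, C1, N7 and N5 make up a ring of five reacting atoms.

The product `CC[C@@:3]1(C)[CH:4]=[C:1](C(F)(F)F)[N:7]=[N:5]1` has a new five-membered ring and carries no formal charges. C3 now bears the ethyl group, the methyl group, N5 and C4, and it is drawn as one configuration.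

Both barriers are electronic energies in the gas phase, counted from the separated molecules, on geometries from B3LYP-D3(BJ)/def2-SVP. From B3LYP-D3(BJ)/def2-SVP to ωB97M-V/def2-TZVP this step's barrier goes from 3.2 kcal/mol to 5.8 kcal/mol: by +2.6 kcal/mol. Its class, 226 steps computed alike, has a median of +3.7 kcal/mol for that change, with eight of ten from +2.8 kcal/mol to +6.4 kcal/mol: this step lies under the lower end of that span. In eight of ten or more of these steps the class's median, added to the barrier at B3LYP-D3(BJ)/def2-SVP, gave the barrier at ωB97M-V/def2-TZVP to within 2.7 kcal/mol: on a next step of the class computed alike allow for that much. For this step too the sum came within the allowance: 6.9 kcal/mol, 1.1 kcal/mol from its barrier at ωB97M-V/def2-TZVP.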